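Which bonds change in the step `c1(c(c(cc(OC)c1Cl)OC)Cl)-c1ccc2nc(Nc3c([c:9]c(C)cc3C)N(C(C=C)=O)C[CH:4]=[CH2:7])ncc2c1>>c1(cc([c:9]2c(c1Nc1nc3ccc(cc3cn1)-c1c(c(cc(c1Cl)OC)OC)Cl)N(C(C=C)=O)C[C@@H:4]2[CH2:7])C)C`, what does its transition state look like, and how high is its barrier?

C4-C9 forms, and the drawn structures show this as the one new bond. No bond breaks as drawn. C7-C4 becomes single. The drawing shows a closure of a five-membered ring by an aryl radical on an allyl group.

In the reactant, the radical centre is C9, a ring carbon bearing no substituent. One neighbour of C9 carries a methyl group, and the other carries the amide nitrogen. That nitrogen bears an acryloyl group and the allyl group. C4 is the inner alkene carbon of the allyl group, joined through a methylene to the nitrogen, and C7 is its terminal methylene. In the product, C4 is a stereocentre bonded to C9, and the unpaired electron stands on C7.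

Two questions about geometry are open. How far apart are C4 and C9 in the transition state, and how much has C7-C4 stretched there? The calculation yields C4-C9 at 2.31 Å at the transition state and a C7-C4 distance of 1.34 Å in the transition state. The structures on either side supply the comparison, with C7-C4 of length 1.33 Å at the path's start, a C7-C4 distance of 1.48 Å at the product end of the path and a C4-C9 distance of 1.53 Å at the product end.

What remains is the energy: how high is the climb, and where does the step come out? For the energies, numbers mean gas-phase free energy (low modes treated after Grimme, 298 K, 1 atm), counted from the starting minimum. The source of the coordinates and energies is OrbMol v2, which is a neural network potential. This step has a barrier of 1.8 kcal/mol. It comes out with a reaction energy that comes to -34.0 kcal/mol between the minima at either end. A single starting conformer stands behind the barrier. The potential imitates ωB97M-V with def2-TZVPD.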